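As drawn, the reactant `OC/N=[N:4]\C=[CH2:6]` is a short chain. A hydroxymethyl group sits on one azo nitrogen, and the other azo nitrogen, N4, carries a vinyl group. C6 is the terminal carbon of that vinyl group and bears H6. One carbon stands between C6 and N4. In the product `[H]/[C-:6]=C/[NH+:4]=N\CO` the hydrogen has moved to nitrogen: C6-H6 breaks and N4-H6 forms. The drawing then puts a negative formal charge on C6 and a positive one on N4. The reacting atoms form a ring of four atoms at the transition state.

A forecaster who saw only these structures reasoned from the product. It reasoned that the separated charges find no support in the rest of the chain, and that the hydroxymethyl group is too remote to assist the positive centre. The forecaster judged the carbanion on C6 to be poorly delocalised, so the product should lie high in energy. It also argued that the vinyl bond to hydrogen is strong and poorly acidic, and that the four-membered arrangement would be costly. A very large barrier was therefore expected. With so high a product, the transition state should resemble the product and sit late. The forecaster thought that C6-H6 would have to stretch before N4 could engage H6 at bonding distance, so that the breaking would come before the forming. One hydrogen passing over one saddle should give a path in one stage.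

Following the transfer requires two conventions. For the energies, barriers are counted from the minimum at the reactant end of the path; unless something else is named they are given in electronic energy, in the gas phase, at B3LYP-D3(BJ)/def2-SVP. For the bonds, the bond orders are of Wiberg's kind, in the IAO basis.

Near the reactant end, the thing to look at is how H6 stands between its two partners: 8% into the stretch of the path in which the bonds change, the electronic energy at B3LYP-D3(BJ)/def2-SVP in the gas phase stands at 21.4 kcal/mol above the minimum at the reactant end of the path; N4-H6 is 1.79 Å long (bond order 0.06), C6-H6 is 1.11 Å long (0.87). The next question is where the saddle point falls within the transfer. In the calculation, the transition state lies at 63% of the stretch of the path in which the bonds change. Regarding its position, the blind forecast that the transition state would be late holds: judged by how far the bond changes have come, the transition state is late.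

Beyond the saddle point the same two contacts of H6 are the quantities to inspect again: 75% into the stretch of the path in which the bonds change, the electronic energy at B3LYP-D3(BJ)/def2-SVP in the gas phase stands at 56.1 kcal/mol above the minimum at the reactant end of the path; N4-H6 is 1.13 Å long (bond order 0.64), C6-H6 is 1.72 Å long (0.21).

How do the two bond changes relate in time? Each has a midpoint: C6-H6 is half changed at 52% of the stretch of the path in which the bonds change, and N4-H6 is half changed at 53% of that stretch. On the sequence: the blind forecast that C6-H6 would change before N4-H6 along the path does not hold: along the path C6-H6 and N4-H6 change together. The forecast that the path would run in one stage holds: along the path the bonds change in one stage.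

What remains is the height of the saddle point. The path's own level yields a barrier of 57.9 kcal/mol in electronic energy above the minimum at the reactant end of the path at B3LYP-D3(BJ)/def2-SVP in the gas phase. A single-point energy on the same geometries gives a barrier of 61.9 kcal/mol in electronic energy above the minimum at the reactant end of the path at ωB97M-V/def2-TZVP//B3LYP-D3(BJ)/def2-SVP in the gas phase. As to the height, the blind forecast of 65.0 kcal/mol for the barrier in electronic energy above the minimum at the reactant end of the path at B3LYP-D3(BJ)/def2-SVP in the gas phase was 7.1 kcal/mol too high.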